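`Clc1ccc(/[CH:5]=[S+:6]/[O-:8])cc1.C[C:1]#[C:3]Br>>C[C:1]1=[C:3](Br)[C@@H:5](c2ccc(Cl)cc2)[S:6][O:8]1`

`CC(C)/[CH:5]=[S+:6]/[O-:8].C[C:1]#[C:3]Br>>CC(C)[C@@H:5]1[S:6][O:8][C:1](C)=[C:3]1Br`

Read from left to right, both reactions drawn here are of one class: each is a 1,3-dipolar cycloaddition of a sulfine (a thiocarbonyl oxide) to an alkyne.

The single change between the two structures is the group on C5: the 4-chlorophenyl member has a benzene ring there, bearing chlorine at the position opposite C5, and the isopropyl member has an isopropyl group. This group stands directly on a reacting atom, one that gains a bond. In each member the sulfine is the three-atom chain C5, S6, O8: C5 carries one hydrogen and the varied group and is double-bonded to S6, which has a formal positive charge, while O8 has a formal negative charge. The alkyne is the same molecule in both members, with a methyl group on C1 and bromine on C3. Two bonds form in each reaction, C5-C3 and O8-C1. The drawing marks no bond as broken: C5-S6 drops to a single bond, and C3-C1, drawn triple, is drawn double in the product. Each product is a five-membered ring of C1, C3, C5, S6 and O8, with no formal charges. In it, C1 keeps the methyl group, C3 keeps bromine, and C5 keeps its hydrogen and the varied group.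

A barrier means, for both members, the height above the separated molecules; the kind of energy and the level stay the same throughout: electronic energy, at B3LYP-D3(BJ)/def2-SVP; each structure is the one optimised in the gas phase, and the solvent model is laid on it by a single point; which barrier is the lower is said only for gaps over 1.0 kcal/mol.

The barriers in the gas phase are 8.3 kcal/mol for the 4-chlorophenyl member and 9.5 kcal/mol for the isopropyl member, a gap of 1.2 kcal/mol with the 4-chlorophenyl member as the lower.

In a conductor-like polarizable continuum model of acetonitrile the barrier is 11.6 kcal/mol for the 4-chlorophenyl member and 13.0 kcal/mol for the isopropyl member: the two lie 1.4 kcal/mol apart, and the 4-chlorophenyl member has the lower barrier.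

Set against the gas phase, the conductor-like model of acetonitrile moves the 4-chlorophenyl member's barrier by +3.3 kcal/mol and the isopropyl member's by +3.5 kcal/mol: the gap (the isopropyl member's barrier less the 4-chlorophenyl member's) goes from +1.2 kcal/mol to +1.4 kcal/mol and so moves by 0.2 kcal/mol.

Taking the counted pairs of the class together, 562 pairs of 457 reactions, 3.0 kcal/mol is the median size of a barrier's move and 0.4 kcal/mol that of a gap's; eight of ten gaps move by 1.0 kcal/mol or less; counted over the 276 pairs whose gap is called in the gas phase: the same order in the conductor-like model of acetonitrile in 221, the other order in 1, too close to call in 54; this pair is one of those counted.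

When a further pair of the class is taken up, carry the gap over from the gas phase to the conductor-like model of acetonitrile unchanged and allow 1.0 kcal/mol, which covers eight cases of ten; a single barrier is another matter: its median move, 3.0 kcal/mol, is at least twice the gap's, 0.4 kcal/mol; these numbers are on the change of medium alone, not on how true the continuum model is.

Here the gap moves by 0.2 kcal/mol and so lies within the 1.0 kcal/mol that eight of ten keep; the order of the two holds, with the 4-chlorophenyl member the lower in the gas phase as in the conductor-like model of acetonitrile.

How often such an estimate holds was counted on some computed cases of the class; for further cases it may hold less often.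

Oxidised sulfur needs a larger basis than def2-SVP. Outside that comparison, on the same geometries, the more reliable ωB97M-V/def2-TZVP gives gas-phase barriers of 17.8 kcal/mol for the 4-chlorophenyl member and 20.1 kcal/mol for the isopropyl member.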